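Which molecules stand on the two sides of `c1n[cH:4][n:3][n:9][cH:7]1.C[C:8]#[C:1]Br>>C[c:8]1[cH:7]cn[cH:4][c:1]1Br.[N:9]#[N:3]`, and which bonds between the labelled atoms are new or gone? In the triazine `c1[cH:7][n:9][n:3][cH:4]n1`, C4 carries one hydrogen and stands between N3 and the third ring nitrogen, and C7 carries one hydrogen and stands between N9 and the one unlabelled ring carbon. In the alkyne `C[C:8]#[C:1]Br`, C8 carries the methyl group and C1 carries the bromine atom. As drawn, from left to right, this step is a Diels-Alder reaction of a triazine or pyridazine with an alkyne in which dinitrogen leaves in the same kinetic step. From the saddle point the path followed at this level leads down to the aromatic ring and dinitrogen and passes the bicyclic adduct's geometry without stopping at a minimum. The triazine is a six-membered ring with three nitrogens, and N9 and N3 are its two adjacent ones. The alkyne joins C8 and C1 by a triple bond. On the right stand two molecules. The product `C[c:8]1[cH:7]cn[cH:4][c:1]1Br` is a pyridine, a six-membered ring with one nitrogen, and this nitrogen is the third ring nitrogen of the triazine. The other product `[N:9]#[N:3]` is dinitrogen, N9 and N3 joined by a triple bond. New on the product side are C7-C8 and C4-C1; gone are C7-N9 and N3-C4. In the pyridine, C8 and C1 are ring neighbours, with C7 next to the methyl-bearing C8 and C4 next to the bromine-bearing C1. Each reaction energy is taken between the separate, relaxed molecules of the two sides; one set of geometries, optimised at B3LYP-D3(BJ)/def2-SVP, serves both levels; all energies are electronic energies in the gas phase. From B3LYP/def2-SVP to B3LYP-D3(BJ)/def2-SVP this step's reaction energy goes from -99.2 kcal/mol to -103.5 kcal/mol: the reaction energy shifts by -4.3 kcal/mol. Over 156 counted steps of this class, shifts run from -5.6 kcal/mol to -2.8 kcal/mol in eight cases of ten, with a median of -3.9 kcal/mol; this step, one of those counted, lies inside that span. For a further step in this class, the class's rule gives its reaction energy at B3LYP-D3(BJ)/def2-SVP as the one at B3LYP/def2-SVP less 3.9 kcal/mol; the margin is 1.7 kcal/mol, as far as that span reaches from the median; the margin tells how well the one level can stand in for the other in this class, not how accurate either is. Worked on this step, -99.2 kcal/mol less 3.9 kcal/mol makes -103.1 kcal/mol, where B3LYP-D3(BJ)/def2-SVP gives -103.5 kcal/mol, a gap of 0.4 kcal/mol, inside the margin.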